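`C[CH:5](C)[N+:2](C)(CN)[O-:4]`

C5-O4 forms and C5-N2 breaks in `C[CH:5](C)[N+:2](C)(CN)[O-:4]>>C[CH:5](C)[O:4][N:2](C)CN`. A carbon-oxygen bond forms and a carbon-nitrogen bond breaks: this pattern the step shares with the other members of its class, steps that start from one molecule, all from a public data set, all recomputed at one level. In the steps of one class the same bonds change and the same ones share an atom; the members have at most 10 non-hydrogen atoms. The reactant is an acyclic tertiary amine oxide. Its N2 carries a formal positive charge and four substituents: O4, a methyl group, an aminomethyl group and the isopropyl group attached through C5. O4 is bonded to N2 alone and carries the formal negative charge, so the molecule is neutral overall. C5 is a secondary carbon: it bears one hydrogen and two methyl groups, and its fourth bond runs to N2. The primary amino group of the aminomethyl group stands two bonds from N2 and has no bond to a reacting atom. C5 is the atom shared by the two bonds that change, and N2 and O4, the atoms at their other ends, are directly bonded to each other in the reactant. The product is an open-chain alkoxyamine with no formal charges. The new C5-O4 bond makes O4 a two-coordinate oxygen between C5 and N2, and N2, with C5-N2 lost, is a neutral three-coordinate amine nitrogen. In this class one molecule passes through the saddle point; its barriers here are measured from the minimum at the reactant end of the path, at B3LYP-D3(BJ)/def2-SVP, gas phase, on that level's own geometries and harmonic frequencies. The zero-point energy is the vibrational energy left at absolute zero; the saddle point's share less the starting point's is added to the electronic barrier. This step's barrier goes from 55.2 kcal/mol in electronic energy to 53.2 kcal/mol with zero-point energy: by -2.0 kcal/mol. The class is counted over 137 steps: their median correction is -2.1 kcal/mol, and four in five of them fall between -2.7 kcal/mol and -0.9 kcal/mol; the step told here lies inside that range. Taking 2.1 kcal/mol off the electronic barrier of each of these steps gave the one with zero-point energy to within 1.2 kcal/mol in at least four cases in five: the margin to keep. Applied here the rule yields 53.1 kcal/mol, the calculation 53.2 kcal/mol; that leaves 0.1 kcal/mol, which is inside the margin.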